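`COC(=O)c1ccc([C@@H:4]2[CH2:7][CH:9]=[N:5]2)cc1`

C4 carries one hydrogen and an aryl ring, and the position para to C4 on that ring holds the methyl ester group. C7, the neighbour of C4, is a methylene carbon with two hydrogens and no other group. C9 carries one hydrogen, and N5 carries none. The step as drawn is `COC(=O)c1ccc([C@@H:4]2[CH2:7][CH:9]=[N:5]2)cc1>>COC(=O)c1ccc(/[CH:4]=[N:5]\[CH:9]=[CH2:7])cc1`.

What does the reactant look like around these atoms? Its small ring has four members, three carbons and one nitrogen. Within that ring, N5 is joined to C4 by a single bond and to C9 by a double bond, and C7 links C4 to C9 through two single bonds. C4 is a stereocentre in the reactant as drawn.

What stands on the other side of the arrow? The small ring is gone, and an open chain takes its place. Read along that chain, the atoms run C4, N5, C9, C7, with a double bond at each end of the chain and a single bond between N5 and C9. C4 is now a doubly bonded carbon that still bears the aryl ring.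

Which bonds must change to turn one drawing into the other? C7-C4 breaks, and this is the one bond lost from the ring skeleton. C7-C9 rises to a double bond, N5-C4 rises to a double bond, and C9-N5 drops to a single bond. Every hydrogen stays where it was: C4 and C9 keep one each and C7 keeps two. Both sides are drawn neutral, and the ester group and aryl ring are drawn alike on both, so the step is an isomerisation confined to the four ring atoms.

How high is the barrier to this opening?

No structure was relaxed in a solvent: each number there rests on single points at the gas-phase geometries and is set against the gas phase; energies are electronic, at B3LYP-D3(BJ)/def2-SVP, the barrier counted from the minimum at the reactant end of the path; 0.5 kcal/mol or less counts as about the same. The calculation finds a barrier of 34.0 kcal/mol in the gas phase. In the conductor-like model acetonitrile raises the barrier by 0.1 kcal/mol and toluene leaves it unchanged to the tenth of a kcal/mol: both count as about the same as in the gas phase. In SMD acetonitrile raises the barrier by 1.1 kcal/mol and toluene raises it by 1.1 kcal/mol. Between the conductor-like model and SMD the barrier differs most for toluene: by 1.1 kcal/mol, SMD's being the higher.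

By charge is meant the IAO charge. The labelled atoms are C4, the ring carbon bearing the aryl ring, C7, the methylene carbon, C9, the ring carbon with one hydrogen, and N5, the ring nitrogen; at them C7-C4 breaks, C7-C9 and N5-C4 rise to double bonds, and C9-N5 drops to a single bond. The labelled atoms bear about as much charge, whatever its sign, at the transition state as at the reactant end of the path. Take 100 steps computed alike whose labelled atoms bear about as much charge, signs aside, at the transition state: acetonitrile in the conductor-like model lowers the barrier in 48 of them, leaves it about the same in 35 and raises it in 17; this step is among the 35 with about the same barrier; in SMD acetonitrile raises this step's barrier.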